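`O=[C:6]1[C@@H:5]2[CH:4]=[CH:10][C@:9](c3ccccc3)([O:11]1)[CH:2]=[C:1]2Cl`

C9 carries a phenyl group and the ring oxygen O11. C5 carries one hydrogen and the carbonyl carbon C6, and its neighbour C1 carries the chlorine. A bridge of O11 and C6 links C9 to C5. Two carbon bridges link the same two atoms, one through the double bond C4-C10 and one through the double bond C1-C2. The step as drawn is `O=[C:6]1[C@@H:5]2[CH:4]=[CH:10][C@:9](c3ccccc3)([O:11]1)[CH:2]=[C:1]2Cl>>O=[C:6]=[O:11].Cl[c:1]1[cH:5][cH:4][cH:10][c:9](-c2ccccc2)[cH:2]1`.

The step drawn here, read from left to right, is a retro-Diels-Alder loss of carbon dioxide from the bicyclic adduct of a 2-pyrone and an alkyne.

Two bonds break, C5-C6 and C9-O11. Carbon dioxide leaves with C6 and O11, and the six carbons C1, C2, C4, C5, C9 and C10 remain as a benzene ring.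

From the structures one would expect the new ring and the carbon dioxide both to pay in. The forecaster reasoned that the step should be strongly exothermic. The forecaster inferred that its transition state should lie on the reactant side, with both bonds only moderately stretched. It reasoned that the gain from the new ring would lower the barrier. The forecaster reasoned that C9-O11 was the weaker link and should go first. The forecaster argued that the phenyl group on C9 would stabilise positive character there as O11 left with its electron pair. C5-C6 was expected to lag and to break as the ring flattened and the sextet closed. The forecaster assumed that both bonds were coupled through the same pericyclic array, so it expected one transition state with no intermediate.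

What follows is electronic energy at B3LYP-D3(BJ)/def2-SVP in the gas phase wherever nothing else is named, with each barrier counted from the minimum at the reactant end of the path. By bond order is meant the Wiberg bond order in the IAO basis, by charge the IAO charge.

Where does the transition state lie? The transition state comes at 33% of the stretch of the path in which the bonds change. At C5-C6 and C9-O11, 33% into the stretch of the path in which the bonds change, the electronic energy at B3LYP-D3(BJ)/def2-SVP in the gas phase stands at 10.7 kcal/mol above the minimum at the reactant end of the path; C5-C6 is 1.68 Å long (bond order 0.73), C9-O11 is 1.92 Å long (0.46). The blind forecast that the transition state would be early holds: the two breaking bonds have made 34% of their change in bond order at the transition state, on average: by that measure (under 40% early, over 60% late) it is early; where it lies on the way, in per cent of the stretch, is another measure.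

How high is the climb to that point? The calculation puts it at a barrier of 15.5 kcal/mol in electronic energy above the minimum at the reactant end of the path at ωB97M-V/def2-TZVP//B3LYP-D3(BJ)/def2-SVP in the gas phase. The path itself has a barrier of 10.7 kcal/mol in electronic energy above the minimum at the reactant end of the path at B3LYP-D3(BJ)/def2-SVP in the gas phase. The blind forecast of 26.0 kcal/mol for the barrier in electronic energy above the minimum at the reactant end of the path at B3LYP-D3(BJ)/def2-SVP in the gas phase lies 15.3 kcal/mol over the calculated value.

Do the two bonds change together or one after the other? The blind forecast that C9-O11 would change before C5-C6 along the path holds: along the path C5-C6 lags behind C9-O11. C9-O11 is half changed at 35% of the stretch of the path in which the bonds change, and C5-C6 is half changed at 56% of that stretch.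

For the shape of the path, the blind forecast that the path would run in one stage holds: the path runs in one stage.

How far do the two bonds get in the stretch that remains? Back at C5-C6 and C9-O11, 75% into the stretch of the path in which the bonds change, the electronic energy at B3LYP-D3(BJ)/def2-SVP in the gas phase stands at 9.5 kcal/mol below the minimum at the reactant end of the path; C5-C6 is 2.11 Å long (bond order 0.22), C9-O11 is 2.24 Å long (0.06).

At 75% of that stretch the path is not yet at its end: the energy there lies 46.7 kcal/mol above the minimum at the product end of the path. The calculation gives a reaction energy of -56.2 kcal/mol in electronic energy between the minima at the two ends of the path at B3LYP-D3(BJ)/def2-SVP in the gas phase.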